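Question: for the step `CC(C)C[C@@:9]1([O:2]C)[N:5]=[N:6]1>>CC(C)C[C:9][O:2]C.[N:5]#[N:6]`, how high is the barrier in two kinds of calculation on one set of geometries, where does it stand among the steps of its class, and what allowance does a next step of that class need?

C9 is the reacting carbon of `C[O:2][C:9]1(CC(C)C)[N:5]=[N:6]1`, and it carries two groups outside the ring: a methoxy group, bound through O2, and an isobutyl group, bound through its methylene end. The methyl of the methoxy group sits on O2. The branch point of the isobutyl group stands one carbon away from C9 and holds two methyl groups. The ring of this molecule has three atoms, one carbon and two nitrogens, and the two nitrogens are joined by a double bond as drawn. N5 and N6 are bonded to each other and to C9 alone. As drawn, from left to right, this step is a loss of dinitrogen from a diazirine to a carbene.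

Two bonds break in this step: C9-N5 breaks and C9-N6 breaks. The ring opens at both bonds to C9, so N5 and N6 leave as one molecule, `[N:5]#[N:6]`. N5-N6, drawn double in the ring, is drawn triple in that molecule. The organic product is `C[O:2][C:9]CC(C)C`, and what is new in it is a divalent C9, bonded to O2 and to the methylene carbon. The O2-C9 bond is drawn single in both structures.

Barriers from the reactant at its lowest located minimum, in electronic energy, in the gas phase, on geometries optimised at B3LYP-D3(BJ)/def2-SVP. This step's barrier reads 31.9 kcal/mol at M06-2X/def2-TZVP and 29.8 kcal/mol at ωB97M-V/def2-TZVP, a move by -2.1 kcal/mol. The 56 steps of its class computed alike show -2.1 kcal/mol in the median for that change, eight of ten between -2.4 kcal/mol and -1.8 kcal/mol: this step lies inside that span. For a next step of this class computed alike: add the class's median to the barrier at M06-2X/def2-TZVP and allow for 0.3 kcal/mol: in eight of ten or more of these steps the sum lay that near the barrier at ωB97M-V/def2-TZVP. On this step itself 31.9 kcal/mol with the median added gives 29.8 kcal/mol, 0.0 kcal/mol from the 29.8 kcal/mol at ωB97M-V/def2-TZVP: within that allowance; with nothing added the two barriers lie 2.1 kcal/mol apart; this step is itself among the 56 steps counted.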